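In `O=[C:7]=[CH:2]Br.CC[CH:1]=[O:3]>>CC[C@@H:1]1[C@@H:2](Br)[C:7](=O)[O:3]1`, the bonds that have to be made are C2-C1 and C7-O3, and the two drawn double bonds that give way to single bonds are C2-C7 and C1-O3.

As drawn, from left to right, this step is a [2+2] cycloaddition of a ketene with a carbonyl compound to a beta-lactone.

The ketene is bromoketene, `O=[C:7]=[CH:2]Br`. Its central carbon, C7, carries one double bond to an unlabelled oxygen and a second double bond to C2. The terminal carbon, C2, bears one bromine atom and one hydrogen atom. The carbonyl compound is the aldehyde propanal, `CC[CH:1]=[O:3]`. Its carbonyl carbon, C1, bears an ethyl group and one hydrogen atom, and its carbonyl oxygen, O3, bears no further group.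

The product is `CC[C@@H:1]1[C@@H:2](Br)[C:7](=O)[O:3]1`, and it contains a four-membered ring. Going round that ring, the members are C1, C2, C7 and O3.

Each new bond joins one atom of the ketene to one atom of the aldehyde. C2-C1 forms between the terminal ketene carbon and the aldehyde carbon. C7-O3 forms between the central ketene carbon and the aldehyde oxygen. C2-C7 drops to a single bond and remains a side of the ring. C1-O3 drops to a single bond and remains the opposite side of the ring.

The substituents stay where they stand in the reactants. The bromine atom and its hydrogen remain on C2, which now lies between C1 and the carbonyl carbon C7. The ethyl group and its hydrogen remain on C1, which lies between C2 and the ring oxygen O3. The unlabelled oxygen remains doubly bonded to C7, as the carbonyl oxygen of the lactone. The product is drawn with a defined configuration at both C1 and C2, the two ring carbons that carry a substituent.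

The question for the path is how far C2-C1 and C7-O3 have come at its saddle point.

How far a bond has come means the share that it has made of its change in Wiberg bond order between the path's two ends; energies are electronic, at B3LYP-D3(BJ)/def2-SVP, in the gas phase, counted from the complex of the two partners. 20.3 kcal/mol is the barrier, -29.6 kcal/mol the reaction energy. The saddle point in numbers: C2-C1 2.39 Å (bond order 0.27) and C7-O3 1.71 Å (bond order 0.49). The 342 steps of its class, computed alike, have a median of 34% for how far the two forming bonds have come at the saddle point, and eight of ten lie between 29% and 41%; here it is 37% on the mean: this step lies inside that span. Up to a reaction energy of -30.7 kcal/mol, their median, these steps make up the more downhill half, with saddle points at a median of 32%; the other half at 36%: 4 points apart, the more downhill half the less far along, but step by step the tie is weak (a correlation of +0.33 between reaction energy and progress; under +0.50): in this class the two halves do not part clearly; this step is of the less downhill half. Three classes computed alike, in the order of their median reaction energies, each with that median and with the median of how far the bonds have come at its saddle points: a 1,3-dipolar cycloaddition of a nitrile ylide to an alkene, 166 steps: -61.9 kcal/mol, 23%; this step's class, 342 steps: -30.7 kcal/mol, 34%; a [1,5]-sigmatropic hydrogen shift, 508 steps: -3.4 kcal/mol, 49%. Within 7 points of the median of this step's class: there lie eight of ten or more of its steps, and so much a next step of the class has to allow for. At the more reliable ωB97M-V/def2-TZVP the median reaction energy for the 1,3-dipolar cycloaddition of a nitrile ylide to an alkene would be about -70 kcal/mol in place of -61.9 kcal/mol.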